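I start with the drawing: `C[SiH2:4][CH2:6]/[CH:7]=[CH:2]/F>>C[SiH2:4][C@@H:2](F)[CH:7]=[CH2:6]`. Si4 carries a methyl group and two hydrogens, and it sits on C6, a methylene carbon. C6 is bonded to C7. C7 is joined by a double bond to C2, and C2 carries the fluorine and one hydrogen. So C6, C7 and C2 form a chain of three carbons, with silicon on one end and fluorine on the other.

Now the right-hand side. Si4 sits on C2. C2 now has four different groups: Si4, fluorine, hydrogen and C7. C6 is a terminal methylene carbon. I commit to the bond changes. Si4-C2 forms. Si4-C6 breaks. C6-C7 rises to a double bond. C7-C2 drops to a single bond.

As drawn, from left to right, this step is a 1,3-silyl shift of an allylsilane.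

Next, the structures behind the energies. The saddle point and the minima on both sides were optimised at B3LYP-D3(BJ)/def2-SVP. I take ωB97X-D/def2-SVP and ωB97X-D/def2-TZVP as single points on those structures. What does the barrier come to at each of the three levels? How far apart do the numbers lie?

Read every energy as electronic energy at B3LYP-D3(BJ)/def2-SVP in the gas phase unless the sentence names something else, and every barrier as measured from the reactant at its lowest located minimum. I begin with the geometry's own level, where the calculation gives a barrier above the reactant at its lowest located minimum, in electronic energy at B3LYP-D3(BJ)/def2-SVP in the gas phase that comes to 54.8 kcal/mol. Next comes a barrier above the reactant at its lowest located minimum, in electronic energy at ωB97X-D/def2-SVP//B3LYP-D3(BJ)/def2-SVP in the gas phase that comes to 56.2 kcal/mol. I keep going and change the basis set, which brings a barrier above the reactant at its lowest located minimum, in electronic energy at ωB97X-D/def2-TZVP//B3LYP-D3(BJ)/def2-SVP in the gas phase that comes to 53.6 kcal/mol.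

Now I turn to the two ends of the path. The geometry's own level gives a 4.7 kcal/mol reaction energy between the reactant and the product, each at its lowest located minimum, in electronic energy at B3LYP-D3(BJ)/def2-SVP in the gas phase. The first single point yields a 5.6 kcal/mol reaction energy between the reactant and the product, each at its lowest located minimum, in electronic energy at ωB97X-D/def2-SVP//B3LYP-D3(BJ)/def2-SVP in the gas phase. The second one yields a 5.4 kcal/mol reaction energy between the reactant and the product, each at its lowest located minimum, in electronic energy at ωB97X-D/def2-TZVP//B3LYP-D3(BJ)/def2-SVP in the gas phase.

Back to the barrier. How far does each single point lie from the geometry's own level? I take them in the same order. With B3LYP-D3(BJ)/def2-SVP as the reference, ωB97X-D/def2-SVP//B3LYP-D3(BJ)/def2-SVP gives a barrier, counted from the reactant at its lowest located minimum, that is 1.4 kcal/mol higher, in electronic energy in the gas phase. For the second single point, with B3LYP-D3(BJ)/def2-SVP as the reference, ωB97X-D/def2-TZVP//B3LYP-D3(BJ)/def2-SVP gives a barrier, counted from the reactant at its lowest located minimum, that is 1.2 kcal/mol lower, in electronic energy in the gas phase.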